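`CC/[CH:2]=[N+:1](/C)[O-:3].C[CH:4]=[CH2:5]>>CC[C@@H:2]1[N:1](C)[O:3][CH2:5][C@H:4]1C`

`CC/[CH:2]=[N+:1](/C)[O-:3].FC(F)(F)[CH:4]=[CH2:5]>>CC[C@H:2]1[N:1](C)[O:3][CH2:5][C@@H:4]1C(F)(F)F`

Each of the two reactions drawn here, read from left to right, is a 1,3-dipolar cycloaddition of a nitrone to an alkene.

Both reactions start from the same nitrone, whose nitrogen N1 carries a positive formal charge and a methyl group, and whose oxygen O3 carries the negative formal charge. Its carbon C2 bears an ethyl group and one hydrogen and is double-bonded to N1. The partner in each reaction is a terminal alkene with the double bond C4-C5, and C5 is an unsubstituted methylene end. In both reactions two new bonds form, C2-C4 and O3-C5, and no bond breaks as drawn. C2-N1 drops to a single bond, C4-C5 drops to a single bond, and the formal charges on N1 and O3 disappear. The one group that differs sits directly on C4, an atom of the new C2-C4 bond: in the methyl member the alkene is propene, with a methyl group on C4, and in the trifluoromethyl member C4 bears a trifluoromethyl group. Each product is an isoxazolidine, a saturated ring of five atoms running N1, C2, C4, C5, O3, with N1 bonded to O3. This ring keeps the methyl group on N1, the ethyl group on C2 and the varied group on C4.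

The zero of both barriers is the separated molecules; the kind of energy and the medium stay the same throughout: electronic energy, in the gas phase; no lower barrier is named where the two lie within 1.0 kcal/mol; each structure is the one optimised at B3LYP-D3(BJ)/def2-SVP, whatever the level of its energy. At B3LYP-D3(BJ)/def2-SVP one finds a barrier of 11.9 kcal/mol for the methyl member and of 4.3 kcal/mol for the trifluoromethyl member; between the two lies a gap of 7.6 kcal/mol, the trifluoromethyl member being the lower. The methyl member comes to a barrier of 17.1 kcal/mol at ωB97M-V/def2-TZVP, the trifluoromethyl member to one of 10.1 kcal/mol, a gap of 7.0 kcal/mol with the trifluoromethyl member as the lower. Going from B3LYP-D3(BJ)/def2-SVP to ωB97M-V/def2-TZVP, the barrier of the methyl member moves by +5.2 kcal/mol, that of the trifluoromethyl member by +5.8 kcal/mol; the gap between the two, counted as the trifluoromethyl member's barrier less the methyl member's, changes from -7.6 kcal/mol to -7.0 kcal/mol, by 0.6 kcal/mol. Among 340 counted pairs that 432 reactions of the class form, the same change of level moves a barrier by 5.3 kcal/mol in the median and a pair's gap by 0.6 kcal/mol, sizes without sign; eight of ten gaps move by 1.0 kcal/mol or less; of the 249 pairs with a called gap at B3LYP-D3(BJ)/def2-SVP the order is the same at ωB97M-V/def2-TZVP for 214, the other way round for 1 and too close to call for 34; this pair is among those counted. Turning to a further pair of the class, what the gap is at B3LYP-D3(BJ)/def2-SVP serves as the estimate at ωB97M-V/def2-TZVP, and eight of ten stay within 1.0 kcal/mol of that; the barriers themselves move at least twice as far: 5.3 kcal/mol in the median against 0.6 kcal/mol; none of these numbers says how accurate either level is. With 0.6 kcal/mol, the move of this pair's gap lies within the allowance of 1.0 kcal/mol; and the order stands: the lower barrier is the trifluoromethyl member's at B3LYP-D3(BJ)/def2-SVP and at ωB97M-V/def2-TZVP.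

How often such an estimate holds was counted on some computed cases of the class; for further cases it may hold less often.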